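`[H]/N=[C:9](/C)[CH2:1][C:8](C)(C)[OH:5]`

Before any number is trusted, the bookkeeping: C9-O5 forms, C1-C9 breaks, C8-O5 breaks, and C8-C1 rises to a double bond. That is what the drawn reaction `[H]/N=[C:9](/C)[CH2:1][C:8](C)(C)[OH:5]>>C[C:8](C)=[CH2:1].[H]/N=[C:9](/C)[OH:5]` demands. The reactant `[H]/N=[C:9](/C)[CH2:1][C:8](C)(C)[OH:5]` carries an imine carbon, C9, joined through the methylene C1 to the carbon C8, which holds two methyl groups and the hydroxyl oxygen O5. The products are the alkene `C[C:8](C)=[CH2:1]` and the fragment `[H]/N=[C:9](/C)[OH:5]`, in which O5 now stands on C9. The hydroxyl group changes its carbon partner while the chain is cut beside it.

What has to be known about the saddle point? Its shape, to begin with. At the saddle point the reacting atoms C9, C1, C8 and O5 form a ring of four atoms. All stationary points, the saddle point and the minima on either side of it, were optimised at B3LYP-D3(BJ)/def2-SVP in the gas phase; each further level is a single point on those structures.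

How high is the barrier, and counted from where? A convention is needed before that can be answered: unless something else is named, an energy here is an electronic energy at B3LYP-D3(BJ)/def2-SVP in the gas phase, and a barrier is counted from the minimum at the reactant end of the path. On its own geometries the optimisation level arrives at a barrier of 72.3 kcal/mol in electronic energy above the minimum at the reactant end of the path at B3LYP-D3(BJ)/def2-SVP in the gas phase. And where does the path end? The same calculation finds a reaction energy in electronic energy between the minima at the two ends of the path at B3LYP-D3(BJ)/def2-SVP in the gas phase that comes to 9.7 kcal/mol.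

A sceptic now asks how firmly that barrier is tied to the level that produced it. What happens with the dispersion term left out and the basis set kept? The single points yield a barrier of 72.4 kcal/mol in electronic energy above the minimum at the reactant end of the path at B3LYP/def2-SVP//B3LYP-D3(BJ)/def2-SVP in the gas phase. Set against the starting level, going from B3LYP-D3(BJ)/def2-SVP to B3LYP/def2-SVP//B3LYP-D3(BJ)/def2-SVP, in electronic energy in the gas phase, moves the barrier, counted from the minimum at the reactant end of the path, by 0.1 kcal/mol, which counts as about the same. The end of the path then has a reaction energy in electronic energy between the minima at the two ends of the path at B3LYP/def2-SVP//B3LYP-D3(BJ)/def2-SVP in the gas phase that comes to 7.8 kcal/mol.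

What does the next level in the series say about the same saddle point? Here the result is a barrier of 78.1 kcal/mol in electronic energy above the minimum at the reactant end of the path at M06-2X/def2-TZVP//B3LYP-D3(BJ)/def2-SVP in the gas phase. As for the difference, going from B3LYP-D3(BJ)/def2-SVP to M06-2X/def2-TZVP//B3LYP-D3(BJ)/def2-SVP, in electronic energy in the gas phase, raises the barrier, counted from the minimum at the reactant end of the path, by 5.8 kcal/mol. Alongside it stands a reaction energy in electronic energy between the minima at the two ends of the path at M06-2X/def2-TZVP//B3LYP-D3(BJ)/def2-SVP in the gas phase that comes to 10.9 kcal/mol.

One level remains to be asked. For the reaction energy it returns a reaction energy in electronic energy between the minima at the two ends of the path at ωB97M-V/def2-TZVP//B3LYP-D3(BJ)/def2-SVP in the gas phase that comes to 11.3 kcal/mol. For the height of the saddle point it comes to a barrier of 75.9 kcal/mol in electronic energy above the minimum at the reactant end of the path at ωB97M-V/def2-TZVP//B3LYP-D3(BJ)/def2-SVP in the gas phase. Against the level of the geometries, going from B3LYP-D3(BJ)/def2-SVP to ωB97M-V/def2-TZVP//B3LYP-D3(BJ)/def2-SVP, in electronic energy in the gas phase, raises the barrier, counted from the minimum at the reactant end of the path, by 3.7 kcal/mol.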